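`CC(C)[C:4]#[N+:2][O-:5].Cl[C:8]#[CH:7]>>CC(C)[c:4]1[n:2][o:5][c:8](Cl)[cH:7]1` and `CC(C)[C:4]#[N+:2][O-:5].CO[C:8]#[CH:7]>>CO[c:8]1[o:5][n:2][c:4](C(C)C)[cH:7]1`

As drawn, from left to right, either reaction is a 1,3-dipolar cycloaddition of a nitrile oxide to an alkyne.

What stays the same in both: the nitrile oxide, isopropyl on C4, with C4 triple-bonded to N2, N2 carrying the formal plus charge and O5, bonded to N2, the formal minus. Its partner in both is a terminal alkyne, C7 triple-bonded to C8, with the hydrogen on C7. Two bonds form, C4-C7 and O5-C8, and these close a five-membered ring of C4, N2, O5, C8 and C7. No bond breaks. C4-N2 and C7-C8, triple as drawn, each drop to a double bond in that ring. Note to self: the one thing changed is the group on C8, and C8 is itself an atom that gains a bond, the new O5-C8. In the chloro member that group is a chlorine atom, so the alkyne is chloroacetylene. In the methoxy member it is a methoxy group, attached through its own oxygen, so the alkyne is methoxyacetylene. Products: isoxazoles with the isopropyl group on C4 and the hydrogen on C7, the chloro member giving the chloroisoxazole and the methoxy member the methoxyisoxazole, each with its group on C8.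

Electronic energy and the gas phase apply to every barrier here; which barrier is the lower is said only for gaps over 1.0 kcal/mol; one set of geometries, from B3LYP-D3(BJ)/def2-SVP, serves both levels; a barrier means, for both members, the height above the separated molecules. The chloro member comes to a barrier of 11.2 kcal/mol at B3LYP-D3(BJ)/def2-SVP, the methoxy member to one of 7.8 kcal/mol: the methoxy member has the lower barrier, by 3.4 kcal/mol. For the chloro member the barrier at B3LYP-D3(BJ)/def2-TZVP is 13.4 kcal/mol, for the methoxy member it is 10.6 kcal/mol, a gap of 2.8 kcal/mol with the methoxy member as the lower. Set against B3LYP-D3(BJ)/def2-SVP, B3LYP-D3(BJ)/def2-TZVP moves the chloro member's barrier by +2.2 kcal/mol and the methoxy member's by +2.8 kcal/mol: the gap (the methoxy member's barrier less the chloro member's) goes from -3.4 kcal/mol to -2.8 kcal/mol and so moves by 0.6 kcal/mol. Taking the counted pairs of the class together, 342 pairs of 234 reactions, the sizes of the moves have these medians: 2.6 kcal/mol for a barrier, 0.3 kcal/mol for a gap; for eight of ten gaps the move is 0.8 kcal/mol or less; 180 of the pairs have a gap that is called at B3LYP-D3(BJ)/def2-SVP: at B3LYP-D3(BJ)/def2-TZVP the order is kept in 157 of these, turned round in none and too close to call in 23; this pair is one of those counted. For a further pair of this class, the estimate of the gap at B3LYP-D3(BJ)/def2-TZVP is the gap at B3LYP-D3(BJ)/def2-SVP, to within 0.8 kcal/mol in eight cases of ten; a single barrier is another matter: its median move, 2.6 kcal/mol, is at least twice the gap's, 0.3 kcal/mol; what is counted is what the change of level does to a pair's gap, not the error of either level. Here the gap moves by 0.6 kcal/mol, which is within the allowance of 0.8 kcal/mol; the pair's order holds: the methoxy member has the lower barrier at B3LYP-D3(BJ)/def2-SVP and at B3LYP-D3(BJ)/def2-TZVP.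

How often such an estimate holds was counted on some computed cases of the class; for further cases it may hold less often.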